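Start with the drawing. Here is the step: `CC/C(C)=[N:3]\[OH:9]>>CC[C+](C)[NH:3][O-:9]`. N3 carries a double bond to a carbon, and that carbon bears an ethyl group and a methyl group. O9 is bonded to N3 and carries H9. On the right side, the former H9 stands on N3. O9 now has a formal negative charge, and the carbon beside N3 has a formal positive charge. I read off the bonds: N3-H9 forms and O9-H9 breaks. The ethyl and methyl groups stay as they are.

Now I fix the geometries. The saddle point and the minima on both sides were optimised at B3LYP-D3(BJ)/def2-SVP. Every other level here is a single point on those geometries. I have three questions. How high is the barrier of this hydrogen transfer? How far does that number differ from level to level? What energy lies between the two ends of the path?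

I settle my terms before any energy: the level is B3LYP-D3(BJ)/def2-SVP in the gas phase and the energies are given in electronic energy, unless something else is named; a barrier is counted from the minimum at the reactant end of the path.

I take the differences before the barriers themselves. I begin with the level that keeps the same basis set. Going from B3LYP-D3(BJ)/def2-SVP to B3LYP/def2-SVP//B3LYP-D3(BJ)/def2-SVP, in electronic energy in the gas phase, moves the barrier, counted from the minimum at the reactant end of the path, by 0.1 kcal/mol, which counts as about the same. Next I change both the functional and the basis set. Going from B3LYP-D3(BJ)/def2-SVP to M06-2X/def2-TZVP//B3LYP-D3(BJ)/def2-SVP, in electronic energy in the gas phase, raises the barrier, counted from the minimum at the reactant end of the path, by 2.2 kcal/mol.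

Now the heights themselves, in the same order. On the geometries optimised at B3LYP-D3(BJ)/def2-SVP, the saddle point's and those of the minima on both sides, the barrier in electronic energy above the minimum at the reactant end of the path in the gas phase comes to 53.6 kcal/mol at B3LYP-D3(BJ)/def2-SVP, 53.6 kcal/mol at B3LYP/def2-SVP and 55.8 kcal/mol at M06-2X/def2-TZVP.

That leaves the two ends of the path. The reactant as drawn has no formal charges, and the product as drawn has two. I take the levels in the same order again, starting from the geometry's own. Between the two minima lies a reaction energy in electronic energy between the minima at the two ends of the path at B3LYP-D3(BJ)/def2-SVP in the gas phase that comes to 7.6 kcal/mol. For the same pair of structures, I note a reaction energy in electronic energy between the minima at the two ends of the path at B3LYP/def2-SVP//B3LYP-D3(BJ)/def2-SVP in the gas phase that comes to 7.8 kcal/mol. My last entry is a reaction energy in electronic energy between the minima at the two ends of the path at M06-2X/def2-TZVP//B3LYP-D3(BJ)/def2-SVP in the gas phase that comes to 11.5 kcal/mol.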